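What can be trusted before any energy is in hand? Only the drawing: `C[N-:8][N+:4]#[C:2]C(F)(F)F.FC(F)(F)C[C:3]#[CH:9]>>C[n:8]1[n:4][c:2](C(F)(F)F)[c:3](CC(F)(F)F)[cH:9]1`. In `C[N-:8][N+:4]#[C:2]C(F)(F)F` the chain of reacting atoms runs N8, N4, C2. N8 bears a methyl group and a formal negative charge, N4 bears a formal positive charge, and C2 bears a trifluoromethyl group. In `[CH:9]#[C:3]CC(F)(F)F` the reacting atoms are the two alkyne carbons: C9 bears a hydrogen, and C3 bears a methylene group, which in turn bears a second trifluoromethyl group. The step drawn here, read from left to right, is a 1,3-dipolar cycloaddition of a nitrile imine to an alkyne. What has to happen can be read off as well: C2-C3 forms and N8-C9 forms, and in `C[n:8]1[cH:9][c:3](CC(F)(F)F)[c:2](C(F)(F)F)[n:4]1` the atoms N8, N4, C2, C3 and C9 make up a ring of five atoms.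

The drawing stops there. At the saddle point the same reacting atoms form a ring. The saddle point and the minima on both sides were optimised at B3LYP-D3(BJ)/def2-SVP, and every other level here is a single point on those structures. What is still open? How high is the barrier, and how much of that number belongs to the choice of level? How large is the reaction energy at each level? The level is B3LYP-D3(BJ)/def2-SVP in the gas phase, the energies are given in electronic energy and a barrier is counted from the separated molecules, unless something else is named.

What happens on a change of basis set? From B3LYP-D3(BJ)/def2-SVP to B3LYP-D3(BJ)/6-31G(d)//B3LYP-D3(BJ)/def2-SVP the barrier, counted from the separated molecules, moves by 1.0 kcal/mol: the two values count as about the same; both barriers are in electronic energy in the gas phase. A second change of basis set has to be tested too: from B3LYP-D3(BJ)/def2-SVP to B3LYP-D3(BJ)/def2-TZVP//B3LYP-D3(BJ)/def2-SVP the barrier, counted from the separated molecules, rises by 3.7 kcal/mol; both barriers are in electronic energy in the gas phase. The final level changes the functional as well: from B3LYP-D3(BJ)/def2-SVP to M06-2X/def2-TZVP//B3LYP-D3(BJ)/def2-SVP the barrier, counted from the separated molecules, rises by 6.6 kcal/mol; both barriers are in electronic energy in the gas phase.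

A shift is a difference, and a careful reader also asks for the barriers themselves, level by level, in the same order. In the calculation, one set of structures, the saddle point and the minima on both sides as optimised at B3LYP-D3(BJ)/def2-SVP, gives a barrier in electronic energy above the separated molecules in the gas phase of 3.2 kcal/mol at B3LYP-D3(BJ)/def2-SVP, 2.2 kcal/mol at B3LYP-D3(BJ)/6-31G(d), 6.9 kcal/mol at B3LYP-D3(BJ)/def2-TZVP and 9.8 kcal/mol at M06-2X/def2-TZVP.

Now the two ends of the step, with the same four levels in the same order. The calculation arrives at a reaction energy that comes to -118.6 kcal/mol in electronic energy between the separate, relaxed molecules of the two sides at B3LYP-D3(BJ)/def2-SVP in the gas phase. Beside it stands a reaction energy that comes to -118.6 kcal/mol in electronic energy between the separate, relaxed molecules of the two sides at B3LYP-D3(BJ)/6-31G(d)//B3LYP-D3(BJ)/def2-SVP in the gas phase. Next comes a reaction energy that comes to -108.2 kcal/mol in electronic energy between the separate, relaxed molecules of the two sides at B3LYP-D3(BJ)/def2-TZVP//B3LYP-D3(BJ)/def2-SVP in the gas phase. The final entry is a reaction energy that comes to -115.5 kcal/mol in electronic energy between the separate, relaxed molecules of the two sides at M06-2X/def2-TZVP//B3LYP-D3(BJ)/def2-SVP in the gas phase.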